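`Fc1cc(F)cc([C:5](=[CH2:1])[N-:4][N+:9]#[C:6]c2ccccc2)c1`

A phenyl group sits on C6 and a difluorophenyl group, with fluorine at both meta positions, sits on C5 in the reaction `Fc1cc(F)cc([C:5](=[CH2:1])[N-:4][N+:9]#[C:6]c2ccccc2)c1>>Fc1cc(F)cc([C:5]2=[N:4][N:9]=[C:6](c3ccccc3)[CH2:1]2)c1`. Neither C5 nor C6 bears hydrogen. C1 is a methylene end, bearing two hydrogen atoms and joined by a double bond to C5. C5 carries N4 as its third neighbour, and N4, with a formal negative charge, is joined by a single bond to N9. N9 has a formal positive charge and a triple bond to C6. The reactant is an open chain running C1, C5, N4, N9, C6, neutral overall, and its two ends, the methylene carbon C1 and the phenyl-bearing carbon C6, are unconnected. The reaction joins those two ends: C6-C1 forms. In the same step, C6-N9 drops from a triple to a double bond, N4-C5 rises to a double bond, and C5-C1 drops to a single bond. N4 and N9 lose their formal charges, and C1 is now a methylene group bonded to both C5 and C6. The product holds a new ring of five atoms.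

For this reaction's class there is a card (a summary in numbers, counted over reactions of one class), made from 34 reactions that we computed ourselves; as drawn, each is a 1,5-electrocyclisation of an N-vinyl nitrile imine; they all start from an N-vinyl nitrile imine with phenyl on the nitrile carbon and a group on the vinyl carbon that bears nitrogen. The level is ωB97M-V/def2-TZVP//B3LYP-D3(BJ)/def2-SVP in the gas phase, the energies are electronic, and a barrier counts from the minimum at the reactant end of the path. Eight of ten barriers of the card lie between 11.8 kcal/mol and 14.4 kcal/mol; the median is 13.3 kcal/mol. The card checks itself: one member is left out and estimated by the median of the rest, and so each in turn; the mean miss is 0.8 kcal/mol, and 91% of the members are met within two kcal/mol. Left out in its turn, this reaction is given 13.3 kcal/mol. This reaction's calculated barrier is 13.3 kcal/mol. Held against the range that eight in ten of the card's barriers fill, this barrier lies inside it. Estimate and calculation agree to the tenth, where the card's mean error is 0.8 kcal/mol. At the saddle point, C6-C1 measures 2.39 Å to 2.45 Å in eight of ten of the card's reactions, 2.42 Å by the card's estimate and 2.41 Å in the calculation.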